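The reaction as drawn for the pentafluorophenyl member is `Fc1c(F)c(F)c([N:7]=[N+:9]=[N-:2])c(F)c1F.N#C[C:5]#[C:1]C#N>>N#C[c:5]1[n:7](-c2c(F)c(F)c(F)c(F)c2F)[n:9][n:2][c:1]1C#N`, and the ethyl member is `CC[N:7]=[N+:9]=[N-:2].N#C[C:5]#[C:1]C#N>>CC[n:7]1[n:9][n:2][c:1](C#N)[c:5]1C#N`. Both start from an azide whose nitrogens are N7, N9 and N2, and from the same alkyne, `N#C[C:5]#[C:1]C#N`. A cyano group sits on each of the alkyne carbons C5 and C1. Two bonds form, N7-C5 and N2-C1, and the azide and the alkyne close into one ring.

What has been changed, and where does it sit? One group differs: the group on N7. In one azide a pentafluorophenyl ring stands there, `[N-:2]=[N+:9]=[N:7]c1c(F)c(F)c(F)c(F)c1F`, and in the other an ethyl group, `CC[N:7]=[N+:9]=[N-:2]`. N7 is itself an atom that gains a bond, and the change sits directly on it. N2, at the far end of the azide, carries no group in either member.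

What should that change do? The forecaster judged the alkyne to be very electron-poor. It reasoned that electrons would flow from the azide into the empty orbital of the alkyne. A more electron-rich azide should then face a lower barrier. The ethyl group was expected to leave the occupied orbital of the azide high in energy. The five fluorines should pull that orbital down and make the azide a poorer donor. The forecaster concluded that the ethyl member should have the lower barrier, and it put a figure on the gap between the two.

What follows is electronic energy at ωB97M-V/def2-TZVP on geometries from B3LYP-D3(BJ)/def2-SVP in the gas phase, with each barrier counted from the separated molecules, wherever nothing else is named. On the order of the two members, the blind forecast that the ethyl member would have the lower barrier holds: the barrier in electronic energy above the separated molecules at ωB97M-V/def2-TZVP//B3LYP-D3(BJ)/def2-SVP in the gas phase for the ethyl member, 13.2 kcal/mol, is lower than that for the pentafluorophenyl member, 16.5 kcal/mol. The blind forecast of 3.0 kcal/mol for the gap by which the ethyl member would lie below the other, both barriers taken in electronic energy above the separated molecules at ωB97M-V/def2-TZVP//B3LYP-D3(BJ)/def2-SVP in the gas phase, came out 0.3 kcal/mol too small, which counts as a hit. Going from the ethyl group on N7 to the pentafluorophenyl ring, the barrier in electronic energy above the separated molecules at ωB97M-V/def2-TZVP//B3LYP-D3(BJ)/def2-SVP in the gas phase of the pentafluorophenyl member lies 3.3 kcal/mol above that of the ethyl member.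

What differs at the two transition states? N7 carries the group, and N7-C5 is the bond to ask about to begin with. N7-C5 at the transition state of the ethyl member, 2.07 Å, is shorter than that bond at the transition state of the pentafluorophenyl member, 2.11 Å. The same question goes to N2-C1: N2-C1 at the transition state of the ethyl member, 2.26 Å, is longer than that bond at the transition state of the pentafluorophenyl member, 2.18 Å. Within each member the two distances can also be set side by side. N7-C5 at the transition state of the ethyl member, 2.07 Å, is shorter than N2-C1, 2.26 Å, and N7-C5 at the transition state of the pentafluorophenyl member, 2.11 Å, is shorter than N2-C1, 2.18 Å.

By bond order is meant the Wiberg bond order in the IAO basis, at B3LYP-D3(BJ)/def2-SVP. How far have the two forming bonds come on that scale? The mean share of their change in bond order that the two forming bonds have made at the transition state of the ethyl member, 22%, and that at the transition state of the pentafluorophenyl member, 23%, are about the same. The transition state is early in both members. N7-C5 and N2-C1 are about equally far along at the transition state of the pentafluorophenyl member.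

How evenly do the two bonds change? The synchronicity at the transition state of the ethyl member, 0.87, is smaller than that at the transition state of the pentafluorophenyl member, 0.97.

Where does the step end? Both members finish in the ring of the product, and the reaction energy in electronic energy between the separate, relaxed molecules of the two sides at ωB97M-V/def2-TZVP//B3LYP-D3(BJ)/def2-SVP in the gas phase for the ethyl member, -77.2 kcal/mol, is lower than that for the pentafluorophenyl member, -68.4 kcal/mol.

One more pair of barriers remains to be set beside the first. The barrier in electronic energy above the separated molecules at B3LYP-D3(BJ)/def2-SVP in the gas phase for the ethyl member, 9.6 kcal/mol, is lower than that for the pentafluorophenyl member, 12.9 kcal/mol.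

Does the N2-C1 distance at the transition state go along with the barrier here?

In this pair the lower barrier in electronic energy above the separated molecules at ωB97M-V/def2-TZVP//B3LYP-D3(BJ)/def2-SVP in the gas phase goes with the longer N2-C1 distance at the transition state.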